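I start from the drawing: `C=C/[CH:8]=[N+:7](/C)[O-:9].CS(=O)(=O)[C:2]#[N:4]>>C=C[C@H:8]1[N:7](C)[O:9][C:2](S(C)(=O)=O)=[N:4]1`. C8 carries a vinyl group and a hydrogen, and it is double-bonded to N7. N7 carries a methyl group and O9. N7 has the formal plus charge and O9 the formal minus charge. In the other partner, C2 carries the methylsulfonyl group and is triple-bonded to N4. Two bonds form, C8-N4 and O9-C2. C8-N7 drops to a single bond, and C2-N4 drops to a double bond. The product ring holds five atoms: C8, N7, O9, C2 and N4.

The step drawn here, read from left to right, is a 1,3-dipolar cycloaddition of a nitrone to a nitrile.

How high is the barrier of this step, and which number do I mean by that? How far does the number move from one kind of energy to the next? How far does it move when the count starts somewhere else?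

I fix the convention before any number: the level is ωB97M-V/def2-TZVP//B3LYP-D3(BJ)/def2-SVP in the gas phase and the energies are given in electronic energy, unless something else is named; a barrier is counted from the separated molecules. I take the bare energy now. The calculation gives a barrier in electronic energy above the separated molecules at ωB97M-V/def2-TZVP//B3LYP-D3(BJ)/def2-SVP in the gas phase that comes to 6.5 kcal/mol. Zero-point energy is my next stop, and there I write down a barrier in electronic energy with zero-point energy above the separated molecules at ωB97M-V/def2-TZVP//B3LYP-D3(BJ)/def2-SVP in the gas phase that comes to 7.8 kcal/mol. For enthalpy I note a barrier in enthalpy above the separated molecules at ωB97M-V/def2-TZVP//B3LYP-D3(BJ)/def2-SVP in the gas phase that comes to 7.2 kcal/mol. Then comes free energy, with a barrier in free energy (harmonic, 1 atm) above the separated molecules at ωB97M-V/def2-TZVP//B3LYP-D3(BJ)/def2-SVP in the gas phase that comes to 20.9 kcal/mol.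

Grimme's treatment gives each vibration an entropy between that of a harmonic oscillator and that of a free rotor, the softer the vibration the closer to the rotor, while zero-point energy and enthalpy stay harmonic. With that treatment I have a barrier in free energy (low modes after Grimme, 1 atm) above the separated molecules at ωB97M-V/def2-TZVP//B3LYP-D3(BJ)/def2-SVP in the gas phase that comes to 21.7 kcal/mol.

Next I change the standard state. The harmonic route now gives a barrier in free energy (harmonic, 1 M) above the separated molecules at ωB97M-V/def2-TZVP//B3LYP-D3(BJ)/def2-SVP in the gas phase that comes to 19.0 kcal/mol. Grimme's route gives a barrier in free energy (low modes after Grimme, 1 M) above the separated molecules at ωB97M-V/def2-TZVP//B3LYP-D3(BJ)/def2-SVP in the gas phase that comes to 19.8 kcal/mol.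

Now the zero. The two partners also form a complex, and the count can start there. I begin again with the bare energy and get a barrier in electronic energy above the complex of the two partners at ωB97M-V/def2-TZVP//B3LYP-D3(BJ)/def2-SVP in the gas phase that comes to 17.2 kcal/mol. From this start, the free energy column holds a barrier in free energy (harmonic, 1 atm) above the complex of the two partners at ωB97M-V/def2-TZVP//B3LYP-D3(BJ)/def2-SVP in the gas phase that comes to 20.1 kcal/mol. Grimme's low modes give a barrier in free energy (low modes after Grimme, 1 atm) above the complex of the two partners at ωB97M-V/def2-TZVP//B3LYP-D3(BJ)/def2-SVP in the gas phase that comes to 19.1 kcal/mol.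

I also want the distance between the two zeros. Counted from the complex of the two partners the barrier in electronic energy at B3LYP-D3(BJ)/def2-SVP in the gas phase is 14.8 kcal/mol higher than counted from the separated molecules. Keep basis-set superposition in mind: with a double-zeta basis, partners that sit close use each other's basis functions, so the complex and the saddle point both come out a few kcal/mol too low relative to the separated molecules.

Where does the step lead? The path shows a -9.3 kcal/mol reaction energy in electronic energy between the minima at the two ends of the path at B3LYP-D3(BJ)/def2-SVP in the gas phase. It also shows a -16.2 kcal/mol reaction energy in electronic energy between the minima at the two ends of the path at ωB97M-V/def2-TZVP//B3LYP-D3(BJ)/def2-SVP in the gas phase.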